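The reaction as drawn is `C[C:1](=[O:2])[CH:9]=[C:7]=[O:10].C1CC1[C:5]#[CH:8]>>C[c:1]1[o:2][c:5](C2CC2)[cH:8][c:7](=[O:10])[cH:9]1`.

As drawn, from left to right, this step is a [4+2] cycloaddition of an alpha-oxoketene with an alkyne to a 4H-pyran-4-one.

What sits at the reacting atoms of the alpha-oxoketene? C7 is the ketene carbon, double-bonded to both O10 and C9, and it carries no hydrogen. C9 bears one hydrogen and links the ketene unit to C1. C1 is a carbonyl carbon, with a methyl group and a double bond to O2.

What sits at the reacting atoms of the alkyne? The triple bond joins C5, which carries a cyclopropyl group, to C8, the terminal carbon, which carries one hydrogen.

Which bonds are new? Two bonds form. O2-C5 joins the carbonyl oxygen to the substituted alkyne carbon, and C7-C8 joins the ketene carbon to the terminal alkyne carbon. The product has a six-membered ring of O2, C1, C9, C7, C8 and C5.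

What becomes of the bonds already present? O2-C1 drops to a single bond, and C9-C7 drops to a single bond. C1-C9 rises to a double bond. C5-C8, a triple bond in the alkyne, is a double bond in the product.

Each barrier stands above the separated molecules; the level is B3LYP-D3(BJ)/def2-SVP throughout, and the kind of energy is electronic; the geometries are those optimised in the gas phase, and a solvent model enters by single-point energies on them. This step has a barrier of 10.2 kcal/mol in the gas phase and one of 10.8 kcal/mol in a conductor-like polarizable continuum model of toluene: the change of medium shifts the barrier by +0.6 kcal/mol. With 277 steps of this class counted, the shift of the barrier has +1.4 kcal/mol as its median and +0.8 kcal/mol to +1.8 kcal/mol as the span of eight in ten; this step belongs to those counted and lies below that span. Turning to a further step of this class, the barrier in the gas phase plus 1.4 kcal/mol serves as the estimate of the one in the conductor-like model of toluene; that estimate has a margin of 0.6 kcal/mol (so far does the span reach from its median); the margin speaks of the shift alone and leaves open whether the continuum model is right. With this step's own numbers the rule reads 10.2 kcal/mol plus 1.4 kcal/mol, or 11.6 kcal/mol, while the conductor-like model of toluene gives 10.8 kcal/mol, so that 0.8 kcal/mol lies between the two, outside the margin; with nothing added the gap would be 0.6 kcal/mol: on this step the rule does worse than leaving the barrier as it is. With the geometries unchanged, a better level, ωB97M-V/def2-TZVP, gives this step a gas-phase barrier of 17.8 kcal/mol.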